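`[H]/N=[CH:8]/[CH2:7][N:1](N)[NH2:3]`

How high does this small chain have to climb before it splits into two molecules?

Start with what is drawn. C8 carries a doubly bonded imine nitrogen and is joined to the methylene carbon C7. C7 sits on N1, and N1 bears two amino groups, one of which is N3. So C8 and N3 are the two ends of a chain of four atoms. The reaction as drawn is `[H]/N=[CH:8]/[CH2:7][N:1](N)[NH2:3]>>N[N:1]=[CH2:7].[H]/N=[CH:8]/[NH2:3]`. Comparing the two sides, N3-C8 forms, C7-C8 breaks, N1-N3 breaks, and C7-N1 rises to a double bond. One product keeps C7 and N1 with the other amino group, and the second holds C8 with its imine nitrogen and N3. At the transition state the reacting atoms form a ring of four atoms.

From these structures one would expect N3 to act as a nucleophile toward C8, the electrophilic carbon of the imine. The forecaster reasoned that N3 would bond to C8 first and that the weak N1-N3 bond would give way after it. The forecaster judged a four-centred exchange of single bonds to be costly even with push-pull help from N1. Conjugation in the two products should form only late, so the transition state should gain little from it. The transition state should sit roughly midway with all three bonds partly changed. The path should run in a single stage through one saddle, with no intermediate on the way.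

Now for the calculation. Throughout, barriers are counted from the minimum at the reactant end of the path; unless something else is named they are given in electronic energy, in the gas phase, at B3LYP-D3(BJ)/def2-SVP. For the bonds, the bond orders are of Wiberg's kind, in the IAO basis.

Where does the transition state lie? The transition state comes at 38% of the stretch of the path in which the bonds change. The blind forecast that the transition state would be central does not hold: the three forming and breaking bonds have made 39% of their change in bond order at the transition state, on average: by that measure (under 40% early, over 60% late) it is early; where it lies on the way, in per cent of the stretch, is another measure.

How high is that saddle? The calculation gives a barrier in electronic energy above the minimum at the reactant end of the path at ωB97M-V/def2-TZVP//B3LYP-D3(BJ)/def2-SVP in the gas phase that comes to 63.8 kcal/mol. Beside it stands a barrier in electronic energy above the minimum at the reactant end of the path at B3LYP-D3(BJ)/def2-SVP in the gas phase that comes to 58.5 kcal/mol. The blind forecast of 40.0 kcal/mol for the barrier in electronic energy above the minimum at the reactant end of the path at B3LYP-D3(BJ)/def2-SVP in the gas phase lies 18.5 kcal/mol under the calculated value.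

Turn next to N1-N3 and C7-C8: at 50% of the stretch of the path in which the bonds change the electronic energy at B3LYP-D3(BJ)/def2-SVP in the gas phase is 53.3 kcal/mol above the minimum at the reactant end of the path, with N3-C8 at 1.52 Å (bond order 0.88), C7-C8 at 1.62 Å (0.80), N1-N3 at 2.13 Å (0.28).

Do the three bonds change together or one after the other? Along the path N3-C8 changes before C7-C8, and along the path C7-C8 lags behind N1-N3. Concerning the sequence at N3, the blind forecast that N3-C8 would change before N1-N3 along the path does not hold: along the path N3-C8 and N1-N3 change together. The forecast that the path would run in one stage holds: along the path the bonds change in one stage.

Look once more at C7-C8: at 99% of the stretch of the path in which the bonds change the electronic energy at B3LYP-D3(BJ)/def2-SVP in the gas phase is 1.6 kcal/mol below the minimum at the reactant end of the path, with N3-C8 at 1.39 Å (bond order 1.13), C7-C8 at 2.41 Å (0.06), N1-N3 at 2.63 Å (0.00). The point at 99% of that stretch is not the path's end: its energy stands 26.0 kcal/mol above the minimum at the product end of the path. The calculation has a reaction energy of -27.6 kcal/mol in electronic energy between the minima at the two ends of the path at B3LYP-D3(BJ)/def2-SVP in the gas phase.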